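In `FC(F)(F)c1ccc([N:8]=[N+:1]=[N-:2])cc1.FC(F)(F)[C:6]#[N:9]>>FC(F)(F)c1ccc(-[n:8]2[n:1][n:2][n:9][c:6]2C(F)(F)F)cc1` the bonds that have to be made are N8-C6 and N2-N9.

The step drawn here, read from left to right, is a 1,3-dipolar cycloaddition of an organic azide to a cyano group.

What are the two molecules on the left? One is para-(trifluoromethyl)phenyl azide, `[N-:2]=[N+:1]=[N:8]c1ccc(C(F)(F)F)cc1`: a benzene ring that carries a trifluoromethyl group and, opposite it, a chain of three nitrogen atoms, N8, N1 and N2. N8 is the atom attached to the ring; as drawn, N1 bears a formal plus charge and N2 a formal minus charge. The other is trifluoroacetonitrile, `[N:9]#[C:6]C(F)(F)F`, whose cyano group has C6 triple-bonded to N9.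

What stands on the right? One molecule, the tetrazole `FC(F)(F)c1ccc(-[n:8]2[n:1][n:2][n:9][c:6]2C(F)(F)F)cc1`, with a five-membered ring of four nitrogen atoms and one carbon atom, in the order N8, N1, N2, N9, C6, and no formal charge in it.

What becomes of the drawn multiple bonds? None of the pairs C6-N9, N1-N2 and N1-N8 comes apart: the drawing has a triple bond and two double bonds there on the left, and ring bonds on the right.

Which end meets which? The azide's substituted end, N8, bonds to the carbon atom C6, and its terminal atom, N2, bonds to the terminal atom of the cyano group, N9.

What sits at the reacting atoms? N8 brings the aryl ring and C6 the trifluoromethyl group, and the new bond N8-C6 places these two substituents on neighbouring ring atoms. N2 and N9 carry no substituent on either side.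

In this class two molecules become one; geometries, harmonic frequencies and energies are all computed at B3LYP-D3(BJ)/def2-SVP in the gas phase; both reaction energies are taken between the separate, relaxed molecules of the two sides, the reactant side's energy being taken off the product side's; each species counts as an ideal gas at 1 atm, 298.15 K; what is called the entropy term is minus the temperature times the change of entropy: plus where entropy is lost, minus where it is gained.

In electronic energy the reaction energy is -32.4 kcal/mol, in free energy -15.3 kcal/mol: this step's correction comes to +17.1 kcal/mol.

+14.3 kcal/mol is the entropy term by itself: two freely moving molecules have become one, which trades translation and rotation for vibration; beside the entropy term stands +2.8 kcal/mol of zero-point energy and thermal enthalpy.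

Whatever the class, over 30,148 computed steps in which two molecules become one, the largest with 28 non-hydrogen atoms, the median correction is +18.1 kcal/mol, four in five from +16.0 kcal/mol to +19.8 kcal/mol; a step of an unknown class can go by the rule by the count of molecules: add 18.1 kcal/mol to its electronic reaction energy, with a margin of 2.1 kcal/mol. That count is mostly of cycloadditions, though, and a whole class of any kind can lie outside its margin, often at about 15 kcal/mol.

+17.5 kcal/mol is the median correction of 31 counted steps of this one class; four in five of them lie from +16.9 kcal/mol to +18.2 kcal/mol; this step's own correction lies inside that range.

The class's rule gives a further step's reaction energy in free energy as its electronic reaction energy plus 17.5 kcal/mol, and its margin is 0.7 kcal/mol, that range's farthest reach from its median, which covers at least four in five of the counted steps; neither margin says how accurate a reaction energy is at this level: each measures the spread of the correction.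

On this step, by the count of molecules alone, -32.4 kcal/mol plus 18.1 kcal/mol gives -14.3 kcal/mol, which lies 1.0 kcal/mol from the computed -15.3 kcal/mol: inside the count's margin of 2.1 kcal/mol.

The class's rule yields -32.4 kcal/mol plus 17.5 kcal/mol, that is -14.9 kcal/mol, and leaves 0.4 kcal/mol to the computed -15.3 kcal/mol: inside the class's margin of 0.7 kcal/mol; of the two the class's rule lands nearer.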